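The 3-fluorophenyl member: `CO[C:2]([O:4][CH2:9][C:3](c1cccc(F)c1)=[CH2:7])=[S:6]>>CO[C:2](=[O:4])[S:6][CH2:7][C:3](c1cccc(F)c1)=[CH2:9]`. The tert-butoxy member: `CO[C:2]([O:4][CH2:9][C:3](OC(C)(C)C)=[CH2:7])=[S:6]>>CO[C:2](=[O:4])[S:6][CH2:7][C:3](OC(C)(C)C)=[CH2:9]`. Taken from left to right as drawn, the one reaction is a [3,3] rearrangement of an O-allylic thiono compound to the S-allylic thiolo compound, drawn as one step and so is the other.

One group is all that is changed from one structure to the other: the 3-fluorophenyl member has a 3-fluorophenyl ring where the tert-butoxy member has a tert-butoxy group. On the left-hand side of each reaction, C2 carries a methoxy group, a double bond to S6 and a single bond to O4. O4 carries the methylene carbon C9, C9 is bonded to C3, and C3 has a double bond to the methylene end C7. On the right-hand side, the chain hangs from sulfur: S6 is bonded to C7, O4 is a carbonyl oxygen on C2, and C9 is now the methylene end. For both reactions, S6-C7 forms as a new bond and O4-C9 breaks. C2-O4 rises to a double bond and S6-C2 drops to a single bond. C9-C3 rises to a double bond and C3-C7 drops to a single bond. The changed group sits directly on C3 on each side, so it stands on an atom whose bonds change, with C7 and C9 as its two neighbours in the chain. The 3-fluorophenyl ring is attached there through a ring carbon, and the tert-butoxy group through its oxygen.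

The four reaction energies are electronic energies, computed at B3LYP-D3(BJ)/def2-SVP; a difference of 1.0 kcal/mol or less is too close to call; above that, the lower reaction energy is the more negative or less positive one; both reaction energies are defined alike: the difference between the reactant and the product, each at its lowest located minimum, with the left-hand side subtracted; the same structures, those optimised in the gas phase, are used in both media. The 3-fluorophenyl member has a reaction energy of -15.1 kcal/mol in the gas phase, the tert-butoxy member one of -17.0 kcal/mol: the tert-butoxy member is lower in reaction energy by 1.9 kcal/mol. In a conductor-like polarizable continuum model of acetonitrile the reaction energy of the 3-fluorophenyl member is -14.5 kcal/mol and that of the tert-butoxy member -15.4 kcal/mol: a difference of 0.9 kcal/mol, too close to call. The tert-butoxy member's reaction energy less the 3-fluorophenyl member's equals the energy of an exchange on paper, in which the tert-butoxy member's reaction runs forwards and the 3-fluorophenyl member's backwards. Putting the conductor-like model of acetonitrile in place of the gas phase shifts the 3-fluorophenyl member's reaction energy by +0.6 kcal/mol and the tert-butoxy member's by +1.6 kcal/mol; the difference between the two changes by 1.0 kcal/mol, from -1.9 kcal/mol to -0.9 kcal/mol. Within the class (143 counted pairs from 121 reactions), a reaction energy shifts by 0.4 kcal/mol in the median, a difference by 0.3 kcal/mol (sizes only); eight in ten differences change by 0.6 kcal/mol at most; 64 pairs can be ranked in the gas phase, and in the conductor-like model of acetonitrile the ranking is unchanged in 52, reversed in none and lost, as too close, in 12; this pair was itself counted. If the pair is a new one of this class, carry the difference in the gas phase over unchanged; eight times out of ten the difference in the conductor-like model of acetonitrile lies within 0.6 kcal/mol of that; the ranking is kept in 52 of 64 ranked pairs; the 0.3 kcal/mol of a difference compares with 0.4 kcal/mol for a reaction energy on its own: larger, though not double; the 0.6 kcal/mol reflects how the differences scatter, not how accurate the continuum model is. In this pair the difference changes by 1.0 kcal/mol, outside the rule's 0.6 kcal/mol; the tert-butoxy member lies lower in the gas phase, while in the conductor-like model of acetonitrile no lower member can be named.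

How often such an estimate holds was counted on some computed cases of the class; for further cases it may hold less often.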